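`CO[C:5]1=[C:3](OC)[C@@H:2](C(F)F)[C:8]1=O`

Which bonds change between the two structures of this step, and where does the step stand in its class? A methoxy group sits on C5 and another on C3, C2 carries a difluoromethyl group and one hydrogen, and C8 carries the carbonyl oxygen, in the reaction as drawn: `CO[C:5]1=[C:3](OC)[C@@H:2](C(F)F)[C:8]1=O>>CO[C:5](/[C:3](OC)=[CH:2]\C(F)F)=[C:8]=O`. As drawn, from left to right, this step is an electrocyclic ring opening of a cyclobutenone to a vinylketene. The reactant is a four-membered ring of C5, C3, C2 and C8, with a double bond between C5 and C3 and a ketone at C8, and C2 is its one stereocentre. The product is an open chain with no ring. In it C8 stands between C5 and the oxygen, with a double bond to each, and forms the ketene end of the chain. The chain runs on through C5 and C3 to C2, the alkene end, and C2 is a stereocentre no longer. The bond that is gone is C8-C2, which breaks and opens the ring. C5-C3 drops to a single bond. C3-C2 rises to a double bond, and C8-C5 rises to a double bond. One set of geometries, optimised at B3LYP-D3(BJ)/def2-SVP, serves both levels; reaction energies are differences between the reactant and the product, each at its lowest located minimum; the energies are electronic, in the gas phase. This step's reaction energy reads 11.5 kcal/mol at M06-2X/def2-TZVP and 13.2 kcal/mol at ωB97M-V/def2-TZVP; the shift is +1.7 kcal/mol. In this class, with 919 steps counted, shifts run from +2.0 kcal/mol to +3.1 kcal/mol in eight cases of ten, with a median of +2.5 kcal/mol; this step, one of those counted, lies under that span. Given a further step of the class, the estimate of the reaction energy at ωB97M-V/def2-TZVP is the value at M06-2X/def2-TZVP plus 2.5 kcal/mol, usually to within 0.6 kcal/mol, as far as that span reaches from the median; what the margin covers is the shift's spread among the counted steps, not the error of either level. Worked on this step, 11.5 kcal/mol plus 2.5 kcal/mol makes 14.0 kcal/mol, where ωB97M-V/def2-TZVP gives 13.2 kcal/mol; the difference, 0.8 kcal/mol, is outside the margin.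

How often such an estimate holds was counted on some computed cases of the class; for further cases it may hold less often.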